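The task is to follow the reaction `C[C:2]1(C)[CH:5]=[C:9](c2ccccc2)[CH:3]=[CH:7][S:6]1>>C[C:2](C)=[CH:5]/[C:9](c1ccccc1)=[CH:3]\[CH:7]=[S:6]` along its path and to state how high its barrier is and where its transition state lies. The ring holds six atoms, five carbons and one sulfur. C2 carries two methyl groups and is bonded to S6 and to C5. C9 carries the phenyl group and stands between C5 and C3, and C7 links C3 to S6. In the open chain C2 keeps both methyl groups, C9 keeps the phenyl group, and C7 is the thiocarbonyl carbon bonded to S6.

The step drawn here, read from left to right, is a six-electron ring opening of a 2H-thiopyran, in which the bond from sulfur to the saturated ring carbon breaks, to an open-chain thiocarbonyl compound with a cis middle double bond.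

S6-C2 breaks. C2-C5, C9-C3 and S6-C7 each rise to a double bond, and C5-C9 and C3-C7 each drop to a single bond.

The forecaster reasoned that the sulfur-carbon break and the shift of the pi system should pass through a single transition state, so the path should run in one stage. The two methyl groups on C2 should weaken the bond that breaks and should stabilise the open side. The open chain should still lie above the ring, since a thiocarbonyl double bond should be a poor substitute for the sulfur-carbon single bond and the lost cyclic conjugation, though the forecaster was mistaken on that last point: the saturated C2 leaves the ring with no cyclic conjugation to lose. The transition state should then be late, with the sulfur-carbon bond largely stretched and the alkene at C2 substantially formed. The long, soft sulfur-carbon bond should lower the cost of the stretch, while the thiocarbonyl end should raise the energy of the open chain.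

The setting, unless another is named: electronic energy, B3LYP-D3(BJ)/def2-SVP, the gas phase, with a barrier measured from the minimum at the reactant end of the path. The bond orders are of Wiberg's kind, in the IAO basis.

The bond to watch on the way up is S6-C2. 26% of the way along the stretch of the path in which the bonds change, the electronic energy at B3LYP-D3(BJ)/def2-SVP in the gas phase lies 14.5 kcal/mol above the minimum at the reactant end of the path; S6-C2 measures 2.23 Å (bond order 0.75).

Where does the transition state lie? The transition state is reached at 66% of the stretch of the path in which the bonds change. The blind forecast that the transition state would be late holds: judged by how far the bond change has come at the transition state, 73% (under 40% early, over 60% late), the transition state is late; the per cent of the stretch says where it lies on the way, which is another measure.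

How high is that point? The calculation gives a 31.1 kcal/mol barrier in electronic energy above the minimum at the reactant end of the path at ωB97M-V/def2-TZVP//B3LYP-D3(BJ)/def2-SVP in the gas phase. The path itself has a 22.7 kcal/mol barrier in electronic energy above the minimum at the reactant end of the path at B3LYP-D3(BJ)/def2-SVP in the gas phase. The blind forecast of 29.0 kcal/mol for the barrier in electronic energy above the minimum at the reactant end of the path at B3LYP-D3(BJ)/def2-SVP in the gas phase was 6.3 kcal/mol too high.

As for the shape of the path, the blind forecast that the path would run in one stage holds: the path runs in one stage.

Beyond the saddle point the bond to look at is again S6-C2. 76% of the way along the stretch of the path in which the bonds change, the electronic energy at B3LYP-D3(BJ)/def2-SVP in the gas phase lies 22.4 kcal/mol above the minimum at the reactant end of the path; S6-C2 measures 2.73 Å (bond order 0.18). The path goes on beyond the point at 76% of that stretch: the energy there is still 4.2 kcal/mol above the minimum at the product end of the path. The step has a reaction energy of 18.2 kcal/mol in electronic energy between the minima at the two ends of the path at B3LYP-D3(BJ)/def2-SVP in the gas phase.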